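The question: for `c1ccc([C:7]2=[CH:8]C[CH:9]=[CH:2]2)cc1.N#C[C:6]#[CH:5]>>N#C[C:6]1=[CH:5][C@@H:9]2C[C@H:8]1[C:7](c1ccccc1)=[CH:2]2`, what does the barrier of this step come to at each level of theory, and what does each level do to the number?

Two bonds have to be made, C9-C5 and C8-C6, and the drawing shows none that breaks. In `[CH:9]1=[CH:2][C:7](c2ccccc2)=[CH:8]C1`, the five-membered ring holds the double bonds C7-C8 and C9-C2, joined by the single bond C2-C7, and C7 carries the phenyl group. In `[CH:5]#[C:6]C#N`, C5-C6 is the triple bond, and C6 carries the cyano group. On the way to `N#C[C:6]1=[CH:5][C@H:9]2[CH:2]=[C:7](c3ccccc3)[C@@H:8]1C2`, C2-C7 rises to a double bond, C9-C2 and C7-C8 drop to single bonds, and C5-C6 drops to a double bond. The methylene carbon of the old ring now bridges C8 and C9, and C9, C5, C6, C8, C7 and C2 make up a new six-membered ring. The step drawn here, read from left to right, is a Diels-Alder reaction with an alkyne as the dienophile.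

At the saddle point the reacting atoms form a ring of six atoms. That saddle point and the minima on both sides were optimised at B3LYP-D3(BJ)/def2-SVP, and every other level is a single point on those geometries. Here the level is B3LYP-D3(BJ)/def2-SVP in the gas phase, energies are told in electronic energy and a barrier is measured from the separated molecules, save where something else is named. What does each single-point level do to the barrier, and how high is the barrier at each?

Start with the level that shares its basis set with the geometry's own: set against B3LYP-D3(BJ)/def2-SVP, B3LYP/def2-SVP//B3LYP-D3(BJ)/def2-SVP raises the barrier, counted from the separated molecules, by 8.7 kcal/mol; both barriers are in electronic energy in the gas phase. The remaining level carries another functional and another basis set. Set against B3LYP-D3(BJ)/def2-SVP, PBE0-D3(BJ)/def2-TZVP//B3LYP-D3(BJ)/def2-SVP moves the barrier, counted from the separated molecules, by 0.5 kcal/mol: the two values count as about the same; both barriers are in electronic energy in the gas phase.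

Now the barriers themselves, beginning from the level of the optimisation. There the step has a barrier that comes to 8.9 kcal/mol in electronic energy above the separated molecules at B3LYP-D3(BJ)/def2-SVP in the gas phase. The first single point assigns it a barrier that comes to 17.6 kcal/mol in electronic energy above the separated molecules at B3LYP/def2-SVP//B3LYP-D3(BJ)/def2-SVP in the gas phase. The second single point assigns it a barrier that comes to 8.4 kcal/mol in electronic energy above the separated molecules at PBE0-D3(BJ)/def2-TZVP//B3LYP-D3(BJ)/def2-SVP in the gas phase.

What separates the two ends of the step, the product and the two starting molecules? The level of the optimisation yields a reaction energy that comes to -40.9 kcal/mol in electronic energy between the separate, relaxed molecules of the two sides at B3LYP-D3(BJ)/def2-SVP in the gas phase. The first single point yields a reaction energy that comes to -33.3 kcal/mol in electronic energy between the separate, relaxed molecules of the two sides at B3LYP/def2-SVP//B3LYP-D3(BJ)/def2-SVP in the gas phase. The second single point yields a reaction energy that comes to -46.5 kcal/mol in electronic energy between the separate, relaxed molecules of the two sides at PBE0-D3(BJ)/def2-TZVP//B3LYP-D3(BJ)/def2-SVP in the gas phase. Outside that comparison, ωB97M-V/def2-TZVP, which benchmarks usually find more accurate, gives this step a barrier of 14.3 kcal/mol and a reaction energy of -42.1 kcal/mol on the same geometries.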